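`CCC(=O)C[C@@:8]1([Cl:4])[N:6]=[N:7]1>>CCC(=O)C[C:8][Cl:4].[N:6]#[N:7]`

`FC(F)(F)OC[C@@:8]1([Cl:4])[N:6]=[N:7]1>>FC(F)(F)OC[C:8][Cl:4].[N:6]#[N:7]`

As drawn, from left to right, either reaction is a loss of dinitrogen from a diazirine to a carbene.

Both reactions start from the same core: a three-membered diazirine ring of one carbon and two nitrogens. The ring atoms are C8, N6 and N7, with a double bond drawn between N6 and N7. C8 also carries a chlorine, Cl4, and a methylene carbon outside the ring. In both members the same two bonds break, C8-N6 and C8-N7, and no new bond forms. N6 and N7 leave as dinitrogen, drawn with a triple bond. The other product keeps C8 with two bonds, one to Cl4 and one to the methylene carbon, and C8 is the carbene centre.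

The difference lies beyond that methylene carbon. In the propanoyl member, the first reaction drawn, the methylene carbon carries a propanoyl group, attached through its carbonyl carbon. In the trifluoromethoxy member, the second drawn, the methylene carbon carries a trifluoromethoxy group, attached through its oxygen. The changed group stands on neither C8 nor a ring nitrogen. The methylene carbon is next to C8, and the changed group is bonded to that methylene carbon, one atom further off. Each group keeps all of its own bonds and ends up unchanged in the carbene product.

One set of geometries, from B3LYP-D3(BJ)/def2-SVP, serves both levels; the numbers compared are electronic energies in the gas phase; gaps of 1.0 kcal/mol or less are left uncalled; a barrier means, for both members, the height above the reactant at its lowest located minimum.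

The barriers at B3LYP-D3(BJ)/def2-SVP are 35.6 kcal/mol for the propanoyl member and 31.8 kcal/mol for the trifluoromethoxy member: the two lie 3.8 kcal/mol apart, and the trifluoromethoxy member has the lower barrier.

At B3LYP-D3(BJ)/def2-TZVP, the propanoyl member has a barrier of 30.0 kcal/mol and the trifluoromethoxy member one of 26.5 kcal/mol: the two lie 3.5 kcal/mol apart, and the trifluoromethoxy member has the lower barrier.

With the change of level the propanoyl member's barrier moves by -5.6 kcal/mol and the trifluoromethoxy member's by -5.3 kcal/mol: the gap (the trifluoromethoxy member's barrier less the propanoyl member's) goes from -3.8 kcal/mol to -3.5 kcal/mol and so moves by 0.3 kcal/mol.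

For the 102 pairs counted in this class, which 78 reactions make up, the median size of a barrier's move is 4.3 kcal/mol, that of a gap's move 0.3 kcal/mol; 0.7 kcal/mol or less is the move of eight gaps in ten; the order that is called at B3LYP-D3(BJ)/def2-SVP, in 60 pairs, stands at B3LYP-D3(BJ)/def2-TZVP in 58, is turned round in none and is too close to call in 2; the count takes in this pair too.

As for a further pair of this class, carry the gap over from B3LYP-D3(BJ)/def2-SVP to B3LYP-D3(BJ)/def2-TZVP unchanged and allow 0.7 kcal/mol, which covers eight cases of ten; a barrier by itself moves by 4.3 kcal/mol in the median, at least twice as far as a gap (0.3 kcal/mol); what is counted is what the change of level does to a pair's gap, not the error of either level.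

Worked on this pair: a move of 0.3 kcal/mol, within the allowance of 0.7 kcal/mol; and the order stands: the lower barrier is the trifluoromethoxy member's at B3LYP-D3(BJ)/def2-SVP and at B3LYP-D3(BJ)/def2-TZVP.

How often such an estimate holds was counted on some computed cases of the class; for further cases it may hold less often.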